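What the forecaster could see was a drawing and the list of bonds that change; what it could not see was any number of the calculation. The drawing is `F[C:2](=[CH2:3])[CH:7]=[O:1].CCO[C:5]1=[CH:9]CCC1>>CCO[C@:5]12CCC[C@H:9]1[CH2:3][C:2](F)=[CH:7][O:1]2`.

As drawn, from left to right, this step is a hetero-Diels-Alder reaction of a heterodiene with an alkene.

The group on the reacting carbon of the ring sits under the diene's two inner atoms, and the ring that holds the reacting double bond points away from them.

Partner A is `[CH2:3]=[C:2](F)[CH:7]=[O:1]`, which bears O1, C2, C3 and C7, and partner B is `CCO[C:5]1=[CH:9]CCC1`, which bears C5 and C9.

What does the drawing itself settle? Two bonds form, C3-C9 and O1-C5, and the reacting atoms make up a ring of six atoms. C3 and O1 are the two ends of partner A. C9 and C5 are the two carbons of the double bond of partner B. The fluorine stands on C2, and the ethoxy group stands on C5.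

How should the two new bonds share the work? The forecaster reasoned that the ethoxy group would make C9 the nucleophilic end of its double bond. It reasoned that the carbonyl and the fluorine would draw density from C3, which should make that carbon the electrophilic end. The forecaster argued that C5 would carry its positive charge with help from the ethoxy oxygen, and that O1 would not need to be close. The forecaster expected C3-C9 to be well advanced at the transition state and O1-C5 to be barely begun. The forecaster concluded that such a transition state would be early. The forecaster also reasoned that the ethoxy group and the fluorine would ease the separation of charge, and it judged the barrier above the complex from that.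

How long are the two contacts at the saddle point? The calculation locates that point with a single imaginary frequency of 459i cm-1. The optimised structure has C3-C9 measuring 1.96 Å at the transition state, and the forecast of 2.02 Å for C3-C9 came out 0.06 Å too long, which counts as a hit.

The other contact shows O1-C5 measuring 2.59 Å. The forecast of 2.62 Å for O1-C5 came out 0.03 Å too long, which counts as a hit. As yardsticks, the path closes on C3-C9 measuring 1.54 Å at the product end of the path and O1-C5 measuring 1.44 Å.

How far have the bonds come at that point? Here by bond order is meant the Wiberg bond order in the IAO basis, by charge the IAO charge, at B3LYP-D3(BJ)/def2-SVP. The structure has a bond order of 0.52 for C3-C9 at the transition state and a bond order of 0.12 for O1-C5. The bonds of the chain in partner A show a bond order of 1.30 for C2-C7, a bond order of 1.34 for C3-C2 and a bond order of 1.55 for C7-O1. The double bond of partner B shows a bond order of 1.34 for C9-C5. C3-C9 has covered 52% of the way to its product bond order, while O1-C5 has covered 13% of the way to its product bond order. On average the two forming bonds stand at 32% of their change in bond order. In the motion across the saddle, of the stretching of the two forming bonds in the imaginary mode, C3-C9 makes up 92%. Along the path O1-C5 lags behind C3-C9. The blind forecast that the transition state would be early holds: this is an early transition state.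

Which pairing of frontier orbitals lies closer across the two partners? The gap from the HOMO of partner A to the LUMO of partner B at B3LYP-D3(BJ)/def2-SVP, 8.7 eV, is larger than the gap from the HOMO of partner B to the LUMO of partner A at B3LYP-D3(BJ)/def2-SVP, 3.3 eV.

What does it cost to bring the partners into this shape? The setting, unless another is named: electronic energy, ωB97M-V/def2-TZVP//B3LYP-D3(BJ)/def2-SVP, the gas phase, with a barrier measured from the complex of the two partners. The electronic distortion energy of partner A at B3LYP-D3(BJ)/def2-SVP in the gas phase, 16.9 kcal/mol, is larger than that of partner B, 13.4 kcal/mol. Between the bent partners the calculation has an electronic interaction energy of -21.7 kcal/mol between the two distorted partners at the transition state at B3LYP-D3(BJ)/def2-SVP in the gas phase. The 16.9 kcal/mol of electronic energy to distort partner A, the 13.4 kcal/mol of electronic energy to distort partner B and the electronic interaction energy of -21.7 kcal/mol between them add up to the barrier of 8.6 kcal/mol in electronic energy above the separated molecules at B3LYP-D3(BJ)/def2-SVP in the gas phase.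

What does the whole step give back? Its balance is a reaction energy of -27.6 kcal/mol between the minima at the two ends of the path, in electronic energy at ωB97M-V/def2-TZVP//B3LYP-D3(BJ)/def2-SVP in the gas phase.

How high is the climb from the complex? The step has a barrier of 18.5 kcal/mol above the complex of the two partners, in electronic energy at ωB97M-V/def2-TZVP//B3LYP-D3(BJ)/def2-SVP in the gas phase. The blind forecast of 13.0 kcal/mol for the barrier in electronic energy above the complex of the two partners at ωB97M-V/def2-TZVP//B3LYP-D3(BJ)/def2-SVP in the gas phase came out 5.5 kcal/mol too low.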